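A: How high is the barrier of this step?

B: Begin with the drawing, then we can work up to the energies. `[Rh+2:5]<-1<-2<-3<-4([O:3]C(=[O:2])C(C)(C)C)(<-[cH-]5[cH]1[cH]4[cH]2[cH]53)<-[n:4]1c(-c2occ[cH:6]2)n(/N=C/c2ccccc2Cl)c(c2ccccc12)=O>>[Rh+2:5]<-1<-2<-3<-45(<-[n:4]6c(-c7[c:6]5cco7)n(c(c5ccccc65)=O)/N=C/c5c(Cl)cccc5)(<-[cH-]5[cH]4[cH]1[cH]2[cH]53)<-[O:3]=C([OH:2])C(C)(C)C`

A: Where do the geometries and numbers come from?

B: The source of the energies and geometries is OrbMol v2, a neural network potential.

A: What kind of step do we have?

B: As drawn, the step is a metalation of an aromatic carbon by rhodium, with the proton passed to a bound carboxylate.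

A: Which atoms take part?

B: In the drawing Rh5-C6 and H6-O2 form while C6-H6 breaks. C6 belongs to a furan ring attached to the quinazolinone, whose ring atom N4 sits on Rh5. The other ring nitrogen carries an imine with a chlorophenyl group.

A: What sits on the metal besides that nitrogen?

B: At the start Rh5 carries cyclopentadienyl and pivalate. O3 and O2 share one carbon, which also bears a tert-butyl group, and O2 is the atom that receives H6. At the finish, the acid stays on Rh5 through O3, and Rh5, N4 and C6 lie in one metallacycle.

A: Does the drawing leave out any contact?

B: At the start C6 is within reach of Rh5, a contact that is not drawn.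

A: Which form serves as the zero?

B: The barrier is counted from the form with a free carboxylate arm, not from the chelate.

A: What about the charge?

B: The system is a singly charged cation, treated without a counterion.

A: How does the shape run through the step?

B: At the top Rh5-C6 measures 2.19 Å; it is 2.50 Å at the outset and 2.01 Å at the finish. C6-H6 passes from 1.08 Å at the outset to 1.31 Å at the top. H6-O2 is 1.32 Å at the top and 0.98 Å at the finish. The angle C6-H6-O2 is 169° at the top. Rh5-O3 goes from 2.02 Å through 2.06 Å at the top to 2.13 Å. Rh5-N4 is 2.11 Å at the outset, 2.12 Å at the top and 2.12 Å at the finish. The angle O3-Rh5-C6 is 98° at the top. At the top the angle N4-Rh5-C6 is 79°, at the finish 78°.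

A: Now, what about the energies?

B: OrbMol v2 was fitted to ωB97M-V/def2-TZVPD, and a small network trained at that level on similar steps corrected the electronic energies. The electronic energies hold no zero-point energy, and a hydrogen moves in this step. Gas-phase electronic energy is meant, measured from the starting minimum. The path crosses a saddle point 10.2 kcal/mol above the start. One starting conformer lies behind the barrier. The second minimum sits 8.7 kcal/mol below the first. From there, the step faces a return barrier of 18.9 kcal/mol.

A: Does the calculation cover the whole cycle?

B: Just this step of the cycle was computed.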